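What has to be known before any energy is asked for? Which groups sit on the reacting atoms, and the drawing tells that: `N#C/[CH:3]=[CH:5]\[CH2:7][O:9][C:8](C(F)(F)F)=[NH:4]>>N#C[C@H:3]([CH:5]=[CH2:7])[NH:4][C:8](C(F)(F)F)=[O:9]`. C3 carries the cyano group and stands in a double bond to C5. C5 is bonded to the methylene carbon C7, and C7 to O9. O9 is bonded to C8, which carries the trifluoromethyl group and stands in a double bond to N4. The cyano group sits on the carbon that meets the nitrogen, and the trifluoromethyl group sits next to both N4 and O9. Set side by side, the two structures say that N4-C3 forms and O9-C7 breaks. C8-O9 rises to a double bond, C7-C5 rises to a double bond, N4-C8 drops to a single bond and C5-C3 drops to a single bond. As drawn, from left to right, this step is a [3,3]-sigmatropic rearrangement of an allylic imidate to an amide (the Overman type).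

What stands behind any number for this step? The saddle point and the minima on both sides were optimised at B3LYP-D3(BJ)/def2-SVP, and each other level here is a single point on those geometries. At the saddle point the reacting atoms form a ring of six atoms, a chair. How high is the barrier at the geometry's own level? And how far does that figure differ at the other levels? Unless the sentence names something else, read every energy as electronic energy at B3LYP-D3(BJ)/def2-SVP in the gas phase and every barrier as measured from the reactant at its lowest located minimum.

For this saddle point the calculation finds a barrier of 36.0 kcal/mol above the reactant at its lowest located minimum, in electronic energy at B3LYP-D3(BJ)/def2-SVP in the gas phase. Is that figure tied to the basis set? A second basis set gives a barrier of 34.5 kcal/mol above the reactant at its lowest located minimum, in electronic energy at B3LYP-D3(BJ)/6-31G(d)//B3LYP-D3(BJ)/def2-SVP in the gas phase. What of a different functional? The single point there comes to a barrier of 39.6 kcal/mol above the reactant at its lowest located minimum, in electronic energy at PBE0-D3(BJ)/def2-TZVP//B3LYP-D3(BJ)/def2-SVP in the gas phase. Two further levels remain to be asked. One of them brings a barrier of 41.9 kcal/mol above the reactant at its lowest located minimum, in electronic energy at ωB97M-V/def2-TZVP//B3LYP-D3(BJ)/def2-SVP in the gas phase. The other brings a barrier of 41.9 kcal/mol above the reactant at its lowest located minimum, in electronic energy at ωB97X-D/6-311+G(d,p)//B3LYP-D3(BJ)/def2-SVP in the gas phase.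

And the other end of the path: how does the product stand against the reactant? The calculation has a reaction energy of -12.8 kcal/mol between the reactant and the product, each at its lowest located minimum, in electronic energy at B3LYP-D3(BJ)/def2-SVP in the gas phase. The second basis set brings a reaction energy of -11.0 kcal/mol between the reactant and the product, each at its lowest located minimum, in electronic energy at B3LYP-D3(BJ)/6-31G(d)//B3LYP-D3(BJ)/def2-SVP in the gas phase. The different functional gives a reaction energy of -11.7 kcal/mol between the reactant and the product, each at its lowest located minimum, in electronic energy at PBE0-D3(BJ)/def2-TZVP//B3LYP-D3(BJ)/def2-SVP in the gas phase. The next single point has a reaction energy of -11.4 kcal/mol between the reactant and the product, each at its lowest located minimum, in electronic energy at ωB97M-V/def2-TZVP//B3LYP-D3(BJ)/def2-SVP in the gas phase. The remaining one brings a reaction energy of -13.1 kcal/mol between the reactant and the product, each at its lowest located minimum, in electronic energy at ωB97X-D/6-311+G(d,p)//B3LYP-D3(BJ)/def2-SVP in the gas phase.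

How large is each shift, counted against the geometry's own level? Start with the second basis set: in electronic energy in the gas phase, the change from B3LYP-D3(BJ)/def2-SVP to B3LYP-D3(BJ)/6-31G(d)//B3LYP-D3(BJ)/def2-SVP lowers the barrier, counted from the reactant at its lowest located minimum, by 1.5 kcal/mol. Turn to the different functional: in electronic energy in the gas phase, the change from B3LYP-D3(BJ)/def2-SVP to PBE0-D3(BJ)/def2-TZVP//B3LYP-D3(BJ)/def2-SVP raises the barrier, counted from the reactant at its lowest located minimum, by 3.6 kcal/mol. Take the next single point: in electronic energy in the gas phase, the change from B3LYP-D3(BJ)/def2-SVP to ωB97M-V/def2-TZVP//B3LYP-D3(BJ)/def2-SVP raises the barrier, counted from the reactant at its lowest located minimum, by 5.9 kcal/mol. For the remaining one, in electronic energy in the gas phase, the change from B3LYP-D3(BJ)/def2-SVP to ωB97X-D/6-311+G(d,p)//B3LYP-D3(BJ)/def2-SVP raises the barrier, counted from the reactant at its lowest located minimum, by 5.9 kcal/mol.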